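Take the step as drawn, `C=C[N:4]=[CH2:3].[OH:5][CH2:6][CH2:10][CH3:7]>>[O:5]=[CH2:6].[CH2:7]=[CH2:10].C=C[NH:4][CH3:3]`, and ask what the structures alone can vouch for. N4 carries a vinyl group and is double-bonded to C3, a methylene end. In the alcohol, O5 holds H5 and sits on C6; C6 is joined to C10, and C10 to C7, the methyl end, which holds H7. Comparing the two sides settles which bonds must change. O5-H5 breaks and H5-N4 forms; C7-H7 breaks and H7-C3 forms; C6-C10 breaks as well. C3-N4 drops to a single bond, while C6-O5 and C10-C7 each rise to a double bond. Two molecules go in and three come out.

What has to be known about any barrier? Its geometries, to begin with. The saddle point and the minima on both sides were optimised at B3LYP-D3(BJ)/def2-SVP, and every other level named here is a single point on those geometries. At the saddle point the reacting atoms form a ring of eight atoms: C3, N4, H5, O5, C6, C10, C7 and H7. How high does that saddle point stand, and how far does the number differ from level to level?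

Unless something else is named, an energy here is an electronic energy at B3LYP-D3(BJ)/def2-SVP in the gas phase, and a barrier is counted from the separated molecules. For the saddle point itself the calculation finds a 55.6 kcal/mol barrier in electronic energy above the separated molecules at B3LYP-D3(BJ)/def2-SVP in the gas phase. One number at one level leaves the sceptic unsatisfied. What comes out with the dispersion term left off? The same geometries yield a 61.3 kcal/mol barrier in electronic energy above the separated molecules at B3LYP/def2-SVP//B3LYP-D3(BJ)/def2-SVP in the gas phase. Next comes M06-2X/def2-TZVP. Its single point returns a 69.7 kcal/mol barrier in electronic energy above the separated molecules at M06-2X/def2-TZVP//B3LYP-D3(BJ)/def2-SVP in the gas phase. Then comes ωB97M-V/def2-TZVP. Its single point delivers a 71.1 kcal/mol barrier in electronic energy above the separated molecules at ωB97M-V/def2-TZVP//B3LYP-D3(BJ)/def2-SVP in the gas phase.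

And the far side of the step? The minima of both sides carry a 23.5 kcal/mol reaction energy in electronic energy between the separate, relaxed molecules of the two sides at B3LYP-D3(BJ)/def2-SVP in the gas phase. A single point on those minima returns a 21.2 kcal/mol reaction energy in electronic energy between the separate, relaxed molecules of the two sides at B3LYP/def2-SVP//B3LYP-D3(BJ)/def2-SVP in the gas phase. Two further single points return a 23.9 kcal/mol reaction energy in electronic energy between the separate, relaxed molecules of the two sides at M06-2X/def2-TZVP//B3LYP-D3(BJ)/def2-SVP in the gas phase and a 22.8 kcal/mol reaction energy in electronic energy between the separate, relaxed molecules of the two sides at ωB97M-V/def2-TZVP//B3LYP-D3(BJ)/def2-SVP in the gas phase.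

How large is each gap in the barrier, measured against the geometry's own level? Start with the dispersion term. At B3LYP-D3(BJ)/def2-SVP, in electronic energy, the D3(BJ) dispersion term lowers the barrier, counted from the separated molecules, by 5.7 kcal/mol. What of the next level? Going from B3LYP-D3(BJ)/def2-SVP to M06-2X/def2-TZVP//B3LYP-D3(BJ)/def2-SVP, in electronic energy in the gas phase, raises the barrier, counted from the separated molecules, by 14.1 kcal/mol. And the remaining one? Going from B3LYP-D3(BJ)/def2-SVP to ωB97M-V/def2-TZVP//B3LYP-D3(BJ)/def2-SVP, in electronic energy in the gas phase, raises the barrier, counted from the separated molecules, by 15.5 kcal/mol.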